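Look first at what hangs on each reacting atom, the way you would before setting up the flask. In `C[N+:2](=[CH2:9])[N-:6]C(=O)C(F)(F)F`, C9 is a methylene end, double-bonded to N2. N2 carries a methyl group and the formal positive charge. N6, its neighbour, carries the formal negative charge and the trifluoroacetyl group. In `C/[CH:7]=[CH:1]\OC(F)(F)F`, C1 and C7 share the double bond: C7 carries a methyl group, and C1 carries the oxygen of the trifluoromethoxy group.

The step as drawn is `C[N+:2](=[CH2:9])[N-:6]C(=O)C(F)(F)F.C/[CH:7]=[CH:1]\OC(F)(F)F>>C[N:2]1[CH2:9][C@@H:1](OC(F)(F)F)[C@@H:7](C)[N:6]1C(=O)C(F)(F)F`.

As drawn, from left to right, this step is a 1,3-dipolar cycloaddition of an azomethine imine to an alkene.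

Two bonds form, C9-C1 and N6-C7. C9-N2 drops to a single bond, and C1-C7 drops to a single bond. The drawing fixes which end goes where: the methylene carbon C9 ends up beside C1, the carbon with the oxygen, and N6 with its trifluoroacetyl group ends up beside C7, the carbon with the methyl group. All four substituents stay on the atoms that carried them. The product is a five-membered ring with the two nitrogens side by side and no formal charges, and C1 and C7 are stereocentres in it.

That leaves plain questions for anyone planning this reaction: where the transition state sits on the path, how high it stands, and how far the new bonds have come there.

Here the level is B3LYP-D3(BJ)/def2-SVP in the gas phase, energies are told in electronic energy and a barrier is measured from the complex of the two partners, save where something else is named. Bond orders are Wiberg bond orders in the IAO basis.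

Take the gaps C9-C1 and N6-C7 in the calculation: the point at 2% of the stretch of the path in which the bonds change has an electronic energy at B3LYP-D3(BJ)/def2-SVP in the gas phase of 5.1 kcal/mol above the complex of the two partners, with 2.69 Å for C9-C1 (bond order 0.07), 2.64 Å for N6-C7 (0.06).

The transition state on this path is exo, with the methyl group on C7 as the reference group. Where does it lie? The transition state lies at 40% of the stretch of the path in which the bonds change.

How high does it stand? The calculation has a barrier of 11.5 kcal/mol above the complex of the two partners, in electronic energy at B3LYP-D3(BJ)/def2-SVP in the gas phase. Beside it stands a barrier of 16.0 kcal/mol above the complex of the two partners, in electronic energy at ωB97M-V/def2-TZVP//B3LYP-D3(BJ)/def2-SVP in the gas phase.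

How far have the two forming bonds come at the transition state? At the transition state the two forming bonds stand, on average, at 34% of their change in bond order; under 40% counts as early and over 60% as late, so it is early; the per cent of the stretch measures something else, the place on the way.

The path has a single stage.

Look again at C9, C1, N6 and C7: the point at 49% of the stretch of the path in which the bonds change has an electronic energy at B3LYP-D3(BJ)/def2-SVP in the gas phase of 10.1 kcal/mol above the complex of the two partners, with 1.97 Å for C9-C1 (bond order 0.57), 2.25 Å for N6-C7 (0.37). The path goes on beyond the point at 49% of that stretch: the energy there is still 43.7 kcal/mol above the minimum at the product end of the path. The calculation arrives at a -33.6 kcal/mol reaction energy between the minima at the two ends of the path, in electronic energy at B3LYP-D3(BJ)/def2-SVP in the gas phase.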